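In `CC(C)C[C:6](=[CH2:2])[CH2:3][Se@:1](C)=[O:4]>>CC(C)C[C:6]([CH2:2][O:4][Se:1]C)=[CH2:3]`, the bond to be made is C2-O4 and the bond to be broken is C3-Se1. The step drawn here, read from left to right, is a [2,3]-sigmatropic rearrangement of an allylic sulfoxide or selenoxide (the Mislow-Evans type). On the left stands an allylic selenoxide. Its selenium, Se1, carries a methyl group, the doubly bonded oxygen O4 and the methylene carbon C3, and the drawing marks Se1 as a stereocentre. C3 is joined to C6, which bears an isobutyl group and is doubly bonded to the methylene end C2. On the right stands an allylic selenenate ester, in which O4 links C2 to Se1. The selenium there has two neighbours, O4 and its methyl group, and the drawing gives it no stereo mark. C6-C3 rises to a double bond, which makes C3 the new methylene end of the alkene. C2-C6 drops to a single bond, and C2 becomes a methylene carbon between C6 and O4. Se1-O4 also drops to a single bond. The reacting atoms Se1, O4, C2, C6 and C3 form a ring of five atoms at the transition state. The geometries come from B3LYP-D3(BJ)/def2-SVP and stay the same at both levels; a reaction energy is the difference between the reactant and the product, each at its lowest located minimum; the comparison is of electronic energies in the gas phase. This step's reaction energy reads -18.0 kcal/mol at B3LYP-D3(BJ)/def2-SVP and -15.5 kcal/mol at ωB97M-V/def2-TZVP, a shift of +2.5 kcal/mol. Among the 139 steps counted for this class, the shift has its median at +8.8 kcal/mol; +2.1 kcal/mol to +10.7 kcal/mol holds eight of ten; this step, one of those counted, lies inside that span. For a further step in this class, the class's rule gives its reaction energy at ωB97M-V/def2-TZVP as the one at B3LYP-D3(BJ)/def2-SVP plus 8.8 kcal/mol; the margin is 6.7 kcal/mol, as far as that span reaches from the median; that margin is on the change of level alone. Applied to this step, the rule turns -18.0 kcal/mol into -9.2 kcal/mol (plus 8.8 kcal/mol), where ωB97M-V/def2-TZVP gives -15.5 kcal/mol; 6.3 kcal/mol apart, inside the margin.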